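`C[C:9](=O)[NH:3][C:4](N)=[O:5]`

The bonds to be made and broken, C9-O5 and N3-C9, belong to this step: `C[C:9](=O)[NH:3][C:4](N)=[O:5]>>[H]/[N:3]=[C:4](\N)[O:5][C:9](C)=O`. The steps classed with this one are steps that start from one molecule, taken from two public data sets and computed anew; they share one pattern of bonds with it: a carbon-oxygen bond forms, a carbon-nitrogen bond breaks, a carbon-nitrogen single bond becomes a double bond and a carbon-oxygen double bond becomes a single bond. Membership goes by the changing bonds and by which of them share an atom, not by what else the molecule bears; the largest member has 10 non-hydrogen atoms. The reactant is acetylurea. N3 stands between two carbonyl carbons and carries one hydrogen. C9 is the acetyl carbon: it bears a methyl group and a doubly bound oxygen of its own beside N3. C4 is the urea carbon: it bears O5 as its carbonyl oxygen and an amino group beside N3. O5 stands two bonds away from N3, through C4, in the same molecule. In the step C9-O5 forms and N3-C9 breaks, so the acetyl group passes from N3 to O5 within one molecule. N3-C4 rises to a double bond and C4-O5 drops to a single bond. At the saddle point C9, O5, C4 and N3 form a ring of four atoms. The product is an isourea carrying the acetyl group on oxygen: O5 now bridges C4 and C9, and N3 is an imine nitrogen bearing C4 and its hydrogen. Gas phase, electronic energies, barriers from the minimum at the reactant end of the path; the geometries come from B3LYP-D3(BJ)/def2-SVP. This step's barrier reads 44.4 kcal/mol at B3LYP-D3(BJ)/def2-SVP and 42.3 kcal/mol at ωB97M-V/def2-TZVP, a move by -2.1 kcal/mol. Of its class 122 steps are computed alike: for them that move has a median of -1.3 kcal/mol, and eight of ten lie between -2.6 kcal/mol and +2.0 kcal/mol: this step lies inside that span. The class's median move, -1.3 kcal/mol, is smaller than the allowance, so it is the allowance that counts; for a next step computed alike expect the barrier at ωB97M-V/def2-TZVP within 3.3 kcal/mol of its barrier at B3LYP-D3(BJ)/def2-SVP plus the class's median: it held in eight of ten or more of these steps. Taken as it is, this step's barrier at B3LYP-D3(BJ)/def2-SVP misses the one at ωB97M-V/def2-TZVP by 2.1 kcal/mol; with the median added the sum reads 43.1 kcal/mol and misses by 0.8 kcal/mol: within the allowance. This step is itself among the 122 steps counted.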